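On seeing the two structures, the forecaster thought of a carbon nucleophile meeting a protonated carbonyl while an acyl group is handed on. Before we go into that reasoning, you need the names: partner A is `[H]/[N:6]=[NH+:5]/[CH2-:1]`, which bears C1, N5 and N6, and partner B is `[H]/[O+]=[C:7](\[CH2-])[C:2](N)=O`, which bears C2 and C7. The whole step, with labels, is `[H]/[N:6]=[NH+:5]/[CH2-:1].[H]/[O+]=[C:7](\[CH2-])[C:2](N)=O>>C=[C:7](O)[CH2:1][NH:5][NH:6][C:2](N)=O`.

What can you read off the drawing yourself? C1-C7 forms, N6-C2 forms, and C2-C7 breaks. The carbamoyl group leaves its carbon and ends up on nitrogen. The reacting atoms N6, N5, C1, C7 and C2 make up a ring of five atoms at the transition state.

Now the reasoning. The forecaster reasoned that C1 carries the negative charge next to the protonated nitrogen and should be a strong carbon nucleophile. It reasoned that C7 should be an electrophile, since it bears the protonated oxygen. The forecaster assumed that the complex of the two would already bring C1 near C7 through electrostatics. The forecaster argued that charge separation would vanish along the way, so the climb from the complex was expected to be small. It reasoned that the climb should still be there, since three bonds would change at once and the acyl group would have to swing over to nitrogen. For C1-C7 the forecaster expected a long contact at the transition state, since it thought the electrophile strong and the nucleophile soft. For C2-C7 it expected a noticeable stretch, so that the carbamoyl carbon could reach N6. With making and breaking both thought to be partial, the forecaster pictured a transition state in the middle of the path.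

So much for the reasoning from the structures alone. What does the optimised saddle point look like? Take the new carbon-carbon contact: the calculation finds a C1-C7 distance of 2.17 Å at the transition state. On this length, the forecast of 2.15 Å for C1-C7 is 0.02 Å shorter than the calculated value and counts as a hit. Next, look at the bond that holds the carbamoyl group. It starts from a C2-C7 distance of 1.50 Å at the reactant end of the path, and the saddle point has a C2-C7 distance of 1.84 Å at the transition state. The forecast of 1.95 Å for C2-C7 is 0.11 Å longer than the calculated value and counts as a hit. The third bond of the set shows an N6-C2 distance of 1.52 Å.

How high is the climb? A word on conventions is due here: the level is ωB97M-V/def2-TZVP//B3LYP-D3(BJ)/def2-SVP in the gas phase and the energies are given in electronic energy, unless something else is named; a barrier is counted from the complex of the two partners. The computed profile has a 53.9 kcal/mol barrier in electronic energy above the complex of the two partners at ωB97M-V/def2-TZVP//B3LYP-D3(BJ)/def2-SVP in the gas phase. For the height, then, the blind forecast of 12.0 kcal/mol for the barrier in electronic energy above the complex of the two partners at ωB97M-V/def2-TZVP//B3LYP-D3(BJ)/def2-SVP in the gas phase lies 41.9 kcal/mol under the calculated value. At the other end of the path stands a reaction energy of -41.6 kcal/mol in electronic energy between the minima at the two ends of the path at ωB97M-V/def2-TZVP//B3LYP-D3(BJ)/def2-SVP in the gas phase.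

How far have the bonds come at the top? You need one more convention: charges are IAO charges and bond orders are Wiberg bond orders in the IAO basis, at B3LYP-D3(BJ)/def2-SVP. In these terms N6-C2 has covered 78% of the way to its product bond order at the transition state, while C1-C7 has covered 32% of the way to its product bond order. For the bond that breaks, C2-C7 has covered 41% of the way to its product bond order. As for the sequence, along the path N6-C2 changes before C1-C7, and along the path C2-C7 lags behind N6-C2. Charge moves as well: partner A has given up 0.37 e of charge at the transition state. The bookkeeping over the three bonds says that on average the three forming and breaking bonds stand at 50% of their change in bond order at the transition state. Where on the path does that place the saddle point? The blind forecast that the transition state would be central holds: the saddle point is central.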